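`C[C:3](=O)/[C:1](N)=[C:8](/N)[OH:2]`

Which bonds are made and broken among C3-O2, C1-C3 and C8-O2 in `C[C:3](=O)/[C:1](N)=[C:8](/N)[OH:2]>>C[C:3](=O)[OH:2].N[C:8]#[C:1]N`?

The steps classed with this one are steps that start from one molecule, taken from a public data set and computed anew; they share one pattern of bonds with it: a carbon-oxygen bond forms, a carbon-carbon bond breaks, a carbon-oxygen bond breaks and a carbon-carbon double bond becomes a triple bond. In the steps of one class the same bonds change and the same ones share an atom; the members have at most 10 non-hydrogen atoms.

What is the reactant? It is an enol and a methyl ketone in one open chain. C1 and C8 are joined by the carbon-carbon double bond. C1 carries an amino group and the acetyl group, whose carbonyl carbon is C3. C8 carries a second amino group and the hydroxyl group, whose oxygen is O2. The double bond is drawn with C3 and O2 on one side and the two amino groups on the other.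

Which atoms change partners? O2 leaves C8 and passes to C3, taking its hydrogen along: C8-O2 breaks and C3-O2 forms. C3 parts from C1, and C1-C3 breaks. C8-C1 rises to a triple bond.

What stands at the saddle point? There the reacting atoms C1, C3, O2 and C8 form a ring of four atoms.

What comes out? Two molecules: acetic acid, in which C3 now bears O2 as its hydroxyl group, and diaminoethyne, in which C1 and C8 each bear one amino group and share the new triple bond.

The geometries come from B3LYP-D3(BJ)/def2-SVP; the barriers, electronic energies in the gas phase, count from the minimum at the reactant end of the path.

The barrier of this step: 71.8 kcal/mol at B3LYP-D3(BJ)/def2-SVP; 70.6 kcal/mol at ωB97M-V/def2-TZVP; the move, -1.2 kcal/mol. In its class, 87 steps computed alike, the same change comes to +0.3 kcal/mol in the median and to between -4.0 kcal/mol and +4.1 kcal/mol in eight of ten: this step lies inside that span. In the median the class hardly moves, by +0.3 kcal/mol: what matters is the allowance; what carries over to a next step computed alike is the barrier at B3LYP-D3(BJ)/def2-SVP plus the class's median, with an allowance of 4.3 kcal/mol, as an estimate of the barrier at ωB97M-V/def2-TZVP: eight of ten or more of the counted steps lay inside. If nothing is added, this step's barrier at B3LYP-D3(BJ)/def2-SVP is 1.2 kcal/mol off the one at ωB97M-V/def2-TZVP; the sum with the median, 72.1 kcal/mol, is 1.5 kcal/mol off, within the allowance; here the barrier at B3LYP-D3(BJ)/def2-SVP taken as it is lies nearer than the sum. The 87 steps counted include this step.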